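The bonds to make in `C/[CH:1]=[N+:4](/C)[O-:5].N#CC[N:2]=[CH2:3]>>C[C@H:1]1[N:4](C)[O:5][CH2:3][N:2]1CC#N` are C1-N2 and O5-C3. C1-N4 is drawn double on the left, and it drops to a single bond. N2-C3 is drawn double too, and it drops to a single bond. Now the atoms. C1 carries a methyl group and a hydrogen. N4 carries a methyl group and O5, with a formal plus on N4 and a formal minus on O5. N2 carries the cyanomethyl group, and C3 is a methylene end. Closing both new bonds gives a ring of C1, N2, C3, O5 and N4, five atoms in all. N4 and O5 end up neutral. The step drawn here, read from left to right, is a 1,3-dipolar cycloaddition of a nitrone to an imine. The saddle point in hand is the exo one.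

How high is the climb to that saddle point? And which number do I call the barrier, when one structure carries several? I start with the plainest kind of energy and work outward from there. Unless something else is named, an energy here is an electronic energy at ωB97M-V/def2-TZVP on geometries from B3LYP-D3(BJ)/def2-SVP in the gas phase, and a barrier is counted from the separated molecules. The calculation gives a barrier of 12.8 kcal/mol in electronic energy above the separated molecules at ωB97M-V/def2-TZVP//B3LYP-D3(BJ)/def2-SVP in the gas phase.

Now the vibrations enter, one kind of energy at a time. Zero-point energy is next on my list. With it I write down a barrier of 14.9 kcal/mol in electronic energy with zero-point energy above the separated molecules at ωB97M-V/def2-TZVP//B3LYP-D3(BJ)/def2-SVP in the gas phase. Enthalpy is the next kind. For the same saddle point I have a barrier of 13.9 kcal/mol in enthalpy above the separated molecules at ωB97M-V/def2-TZVP//B3LYP-D3(BJ)/def2-SVP in the gas phase. Then free energy, with every mode still harmonic. The computed step carries a barrier of 28.4 kcal/mol in free energy (harmonic, 1 atm) above the separated molecules at ωB97M-V/def2-TZVP//B3LYP-D3(BJ)/def2-SVP in the gas phase.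

Now the soft modes. The treatment after Grimme places each vibration's entropy between that of a harmonic oscillator and that of a free rotor, the softer vibration lying closer to the rotor, while zero-point energy and enthalpy stay harmonic. Treated that way, the step shows a barrier of 28.6 kcal/mol in free energy (low modes after Grimme, 1 atm) above the separated molecules at ωB97M-V/def2-TZVP//B3LYP-D3(BJ)/def2-SVP in the gas phase.

The standard state comes last. I redo both free energies on that new footing. The harmonic treatment now has a barrier of 26.5 kcal/mol in free energy (harmonic, 1 M) above the separated molecules at ωB97M-V/def2-TZVP//B3LYP-D3(BJ)/def2-SVP in the gas phase. The treatment of low modes has a barrier of 26.7 kcal/mol in free energy (low modes after Grimme, 1 M) above the separated molecules at ωB97M-V/def2-TZVP//B3LYP-D3(BJ)/def2-SVP in the gas phase.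

Where does the step lead? Past the saddle point lies the closed ring. I get a reaction energy in electronic energy between the minima at the two ends of the path at ωB97M-V/def2-TZVP//B3LYP-D3(BJ)/def2-SVP in the gas phase that comes to -15.9 kcal/mol. I also get a reaction energy in electronic energy between the minima at the two ends of the path at B3LYP-D3(BJ)/def2-SVP in the gas phase that comes to -11.2 kcal/mol.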